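I start with the ring of five reacting atoms at the saddle point of this step: `Clc1ccc([CH:2]=[N+:6]=[N-:5])cc1.c1cc(C[C:1]#[CH:8])co1>>Clc1ccc([C@H:2]2[N:6]=[N:5][CH:8]=[C:1]2Cc2ccoc2)cc1`. I walk round it: C2, N6, N5, C8, C1, and back to C2. On the left, C2 carries the chlorophenyl group and one hydrogen. It is double-bonded to N6, and N6 is double-bonded to the terminal N5. The other molecule ends in C1 and C8, joined by a triple bond. C1 bears the methylene link to the furan ring, and C8 bears a hydrogen.

The step drawn here, read from left to right, is a 1,3-dipolar cycloaddition of a diazo compound to an alkyne.

Two bonds form: C2-C1 and N5-C8. C2-N6 drops to a single bond. C1-C8 is drawn as a double bond in the product.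

Now I fix the geometries. The saddle point and the minima on both sides were optimised at B3LYP-D3(BJ)/def2-SVP, and every other level here is a single point on those geometries. So I have two questions. How high is this saddle point? What does each other level do to that number?

Here the level is B3LYP-D3(BJ)/def2-SVP in the gas phase, energies are told in electronic energy and a barrier is measured from the separated molecules, save where something else is named.

I take the basis set on its own. Going from B3LYP-D3(BJ)/def2-SVP to B3LYP-D3(BJ)/def2-TZVP//B3LYP-D3(BJ)/def2-SVP, in electronic energy in the gas phase, raises the barrier, counted from the separated molecules, by 3.6 kcal/mol. Next I keep the original basis set and change the functional. Going from B3LYP-D3(BJ)/def2-SVP to PBE0-D3(BJ)/def2-SVP//B3LYP-D3(BJ)/def2-SVP, in electronic energy in the gas phase, moves the barrier, counted from the separated molecules, by 0.0 kcal/mol: the two values count as about the same. Now I change both at once. Going from B3LYP-D3(BJ)/def2-SVP to PBE0-D3(BJ)/def2-TZVP//B3LYP-D3(BJ)/def2-SVP, in electronic energy in the gas phase, raises the barrier, counted from the separated molecules, by 3.2 kcal/mol. Two levels remain. The first of them is this: going from B3LYP-D3(BJ)/def2-SVP to M06-2X/def2-TZVP//B3LYP-D3(BJ)/def2-SVP, in electronic energy in the gas phase, raises the barrier, counted from the separated molecules, by 7.3 kcal/mol. I close the list with the last one: going from B3LYP-D3(BJ)/def2-SVP to ωB97M-V/def2-TZVP//B3LYP-D3(BJ)/def2-SVP, in electronic energy in the gas phase, raises the barrier, counted from the separated molecules, by 4.8 kcal/mol.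

Now the barriers themselves, in the same order. At the geometry's own level I have a barrier of 10.8 kcal/mol above the separated molecules, in electronic energy at B3LYP-D3(BJ)/def2-SVP in the gas phase. The first single point gives a barrier of 14.4 kcal/mol above the separated molecules, in electronic energy at B3LYP-D3(BJ)/def2-TZVP//B3LYP-D3(BJ)/def2-SVP in the gas phase. The second carries a barrier of 10.8 kcal/mol above the separated molecules, in electronic energy at PBE0-D3(BJ)/def2-SVP//B3LYP-D3(BJ)/def2-SVP in the gas phase. The third carries a barrier of 14.0 kcal/mol above the separated molecules, in electronic energy at PBE0-D3(BJ)/def2-TZVP//B3LYP-D3(BJ)/def2-SVP in the gas phase. The fourth comes to a barrier of 18.1 kcal/mol above the separated molecules, in electronic energy at M06-2X/def2-TZVP//B3LYP-D3(BJ)/def2-SVP in the gas phase. The fifth comes to a barrier of 15.6 kcal/mol above the separated molecules, in electronic energy at ωB97M-V/def2-TZVP//B3LYP-D3(BJ)/def2-SVP in the gas phase.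

One end of the path remains, the product `Clc1ccc([C@H]2N=NC=C2Cc2ccoc2)cc1`. What is the reaction energy at each level? I begin again at the geometry's own level, with a -51.5 kcal/mol reaction energy between the separate, relaxed molecules of the two sides, in electronic energy at B3LYP-D3(BJ)/def2-SVP in the gas phase. Then comes a -46.4 kcal/mol reaction energy between the separate, relaxed molecules of the two sides, in electronic energy at B3LYP-D3(BJ)/def2-TZVP//B3LYP-D3(BJ)/def2-SVP in the gas phase. The next entry is a -60.0 kcal/mol reaction energy between the separate, relaxed molecules of the two sides, in electronic energy at PBE0-D3(BJ)/def2-SVP//B3LYP-D3(BJ)/def2-SVP in the gas phase. After it I have a -56.4 kcal/mol reaction energy between the separate, relaxed molecules of the two sides, in electronic energy at PBE0-D3(BJ)/def2-TZVP//B3LYP-D3(BJ)/def2-SVP in the gas phase. Then comes a -48.3 kcal/mol reaction energy between the separate, relaxed molecules of the two sides, in electronic energy at M06-2X/def2-TZVP//B3LYP-D3(BJ)/def2-SVP in the gas phase. I finish with a -54.8 kcal/mol reaction energy between the separate, relaxed molecules of the two sides, in electronic energy at ωB97M-V/def2-TZVP//B3LYP-D3(BJ)/def2-SVP in the gas phase.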